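In `C=[C:2]1O[CH:6]=[C:5](C)[O:1]1>>C=[C:2]1O[CH:6]1[C:5](C)=[O:1]` the reactant carries a methylene group on C2 and a methyl group on C5. A carbon-carbon bond forms, a carbon-oxygen bond breaks, a carbon-oxygen single bond becomes a double bond and a carbon-carbon double bond becomes a single bond: this step and the other members of its class, steps that start from one molecule, taken from a public data set and computed anew, share this pattern of bonds. The class takes in which changing bonds share an atom and leaves out all else in a structure; in size the members go up to 10 non-hydrogen atoms.

The reactant is a five-membered ring made of C2, O1, C5, C6 and one further oxygen atom, and neither structure carries a formal charge. Of the four reacting atoms, three are ring carbons and one, O1, is a ring oxygen. C2 stands between the two ring oxygens and bears the methylene group outside the ring through a double bond. C5 bears the methyl group and is bonded to O1. C6 bears one hydrogen and the other ring oxygen, and a double bond joins it to C5. C2 and C6 share no bond in the reactant; the other ring oxygen lies between them. C2-C6 forms across the ring, linking these two carbons directly. C2-O1 breaks, which opens the five-membered ring at O1. C5-O1 rises to a double bond, and C5-C6 drops to a single bond. New in the product is a three-membered ring of C2, C6 and the other oxygen, and C6 now bears an acetyl group, built from C5, O1 and the methyl group.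

In this class one molecule passes through the saddle point; its barriers here are measured from the minimum at the reactant end of the path, at B3LYP-D3(BJ)/def2-SVP, gas phase, on that level's own geometries and harmonic frequencies. At absolute zero the vibrations still hold energy, the zero-point energy; its change up to the saddle point corrects the electronic barrier. The electronic barrier of this step, 70.8 kcal/mol, becomes 67.3 kcal/mol with zero-point energy: the correction amounts to -3.5 kcal/mol. Four in five of 79 counted steps of the class show a correction from -3.1 kcal/mol to -1.4 kcal/mol, median -2.3 kcal/mol; this step's correction lies under that range. With 2.3 kcal/mol taken off, the electronic barrier met the barrier with zero-point energy within 0.9 kcal/mol in at least four of five counted steps; the same serves for a further step of the class. Here: 70.8 kcal/mol less 2.3 kcal/mol leaves 68.5 kcal/mol, against 67.3 kcal/mol computed: 1.2 kcal/mol apart, outside the margin.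

How often such an estimate holds was counted on some computed cases of the class; for further cases it may hold less often.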